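How does this step run, bond by bond, and what does it cost?

Begin with the drawing: `CC(=O)[C:8]#[N+:3][N-:2]C.CC/[CH:5]=[N:1]/C>>CC[C@@H:5]1[N:2](C)[N:3]=[C:8](C(C)=O)[N:1]1C`. On one side, C8 carries an acetyl group and is drawn triply bonded to N3, and N3 is joined to N2, which carries a methyl group. On the other side, C5 carries an ethyl group and a hydrogen and is drawn doubly bonded to N1, which carries a methyl group. As drawn, from left to right, this step is a 1,3-dipolar cycloaddition of a nitrile imine to an imine. Partner A is `C[N-:2][N+:3]#[C:8]C(C)=O`, which bears N2, N3 and C8, and partner B is `CC/[CH:5]=[N:1]/C`, which bears N1 and C5.

Two bonds form, C8-N1 and N2-C5, and the product has a ring of five atoms. N1-C5 drops to a single bond, and C8-N3 goes from drawn triple to drawn double. Now the open questions. Do the two new bonds grow in step? Which partner gives electrons? What does it cost to bend each partner into shape?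

By bond order is meant the Wiberg bond order in the IAO basis, by charge the IAO charge. The saddle point shows lengths of 2.08 Å for C8-N1 and 2.90 Å for N2-C5 at the transition state. Compare C8-N1 measuring 1.42 Å at the product end of the path and N2-C5 measuring 1.47 Å. C8-N1 is further along than N2-C5 at the transition state: C8-N1 has made 27% of its change in bond order at the transition state, and N2-C5 has made 4% of its change in bond order. Where on the path does this point lie? The two forming bonds have made 15% of their change in bond order on average, and the transition state is early.

Now the flow of electrons: partner B has given up 0.18 e of charge at the transition state, and partner A has taken up 0.18 e of charge at the transition state. Among the frontier orbitals, the gap from the HOMO of partner A to the LUMO of partner B at B3LYP-D3(BJ)/def2-SVP, 6.5 eV, is larger than the gap from the HOMO of partner B to the LUMO of partner A at B3LYP-D3(BJ)/def2-SVP, 5.2 eV.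

Next come the energies. Energies are given in electronic energy at B3LYP-D3(BJ)/def2-SVP in the gas phase and a barrier is counted from the complex of the two partners, unless something else is named. On the cost of bending, the electronic distortion energy of partner B at B3LYP-D3(BJ)/def2-SVP in the gas phase, 1.5 kcal/mol, is smaller than that of partner A, 12.1 kcal/mol. Against that cost stands an electronic interaction energy of -15.1 kcal/mol between the two distorted partners at the transition state at B3LYP-D3(BJ)/def2-SVP in the gas phase.

How high is the climb? The calculation gives a barrier that comes to 6.4 kcal/mol above the complex of the two partners, in electronic energy at B3LYP-D3(BJ)/def2-SVP in the gas phase.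

And where does the step end? The path closes with a reaction energy that comes to -46.3 kcal/mol between the minima at the two ends of the path, in electronic energy at B3LYP-D3(BJ)/def2-SVP in the gas phase.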